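In the step `C/[C:9](=[CH:5]/[C:2](c1ccncc1)=[O:4])[O:3][CH:7]=O>>C[C:9](/[CH:5]=[C:2](/c1ccncc1)[O:4][CH:7]=O)=[O:3]`, a methyl group sits on C9, and a pyridyl ring sits on C2, joined through the ring carbon opposite its nitrogen. Between these two carbons stands C5, which carries one hydrogen. On the left, C9 also carries O3, and O3 carries the formyl carbon C7, which bears one hydrogen and a second oxygen of its own. C2 carries the ketone oxygen O4. On the right, the formyl group stands on O4, O3 is the ketone oxygen on C9, and the carbon-carbon double bond lies between C5 and C2. The pyridyl ring and the methyl group appear unchanged on the two sides.

The step drawn here, read from left to right, is a 1,5-shift of an acyl group between the two oxygens of an enol ester of a 1,3-dicarbonyl compound.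

Setting the two sides next to each other shows what must happen. O4-C7 forms and O3-C7 breaks. C2-C5 rises to a double bond, and C9-O3 rises to a double bond. O4-C2 drops to a single bond, and C5-C9 drops to a single bond. One bond is thus made, one is broken, and four change only in order. C7 is the atom shared by the bond that forms and the bond that breaks, so the two distances to it are the natural measures of the step.

What would one expect from these structures alone? The forecaster pictured the formyl group riding from O3 to O4 across the backbone. It reasoned that O4 would attack the formyl carbon C7 as the O3-C7 bond loosened. The forecaster concluded that a single transition state should hold C7 partly bonded to both oxygens, with no intermediate. It reasoned that building the new bond would be what weakens the old one, so O4-C7 was expected to change before O3-C7. Only the place of the formyl group and of the carbon-carbon double bond should be exchanged, so the overall energy change should be small. A small energy change should in turn place the transition state centrally between the two ends. The forecaster judged that a formyl group should reach the needed arrangement at C7 easily. The barrier was expected to be neither trivial nor prohibitive, and the forecaster attached one figure to it.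

Those expectations can now be set against the path, and two conventions apply from here on. Barriers are counted from the minimum at the reactant end of the path; unless something else is named they are given in electronic energy, in the gas phase, at B3LYP-D3(BJ)/def2-SVP. Bond orders are Wiberg bond orders in the IAO basis.

What there is to watch on the climb are the two distances from C7 to its oxygens: at 26% of the stretch of the path in which the bonds change the electronic energy at B3LYP-D3(BJ)/def2-SVP in the gas phase is 5.1 kcal/mol above the minimum at the reactant end of the path, with O4-C7 at 2.06 Å (bond order 0.18), O3-C7 at 1.44 Å (0.85).

How high does the path go? The top of the profile comes out as a barrier of 10.5 kcal/mol in electronic energy above the minimum at the reactant end of the path at B3LYP-D3(BJ)/def2-SVP in the gas phase. Beside it stands a barrier of 11.9 kcal/mol in electronic energy above the minimum at the reactant end of the path at ωB97M-V/def2-TZVP//B3LYP-D3(BJ)/def2-SVP in the gas phase. The blind forecast of 27.0 kcal/mol for the barrier in electronic energy above the minimum at the reactant end of the path at B3LYP-D3(BJ)/def2-SVP in the gas phase came out 16.5 kcal/mol too high.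

Where on the path does the saddle point stand? The transition state lies at 53% of the stretch of the path in which the bonds change. The blind forecast that the transition state would be central holds: judged by how far the bond changes have come, the transition state is central. As to the form of the whole path, the forecast that the path would run in one stage holds: the path has a single stage.

Do O4-C7 and O3-C7 change one after the other? O4-C7 is half changed at 51% of the stretch of the path in which the bonds change, and O3-C7 is half changed at 53% of that stretch. At the transition state, O4-C7 and O3-C7 are about equally far along. The blind forecast that O4-C7 would change before O3-C7 along the path stays open: the calculation does not settle it.

On the descent the same two distances are the ones to read: at 97% of the stretch of the path in which the bonds change the electronic energy at B3LYP-D3(BJ)/def2-SVP in the gas phase is 2.1 kcal/mol above the minimum at the reactant end of the path, with O4-C7 at 1.40 Å (bond order 0.92), O3-C7 at 2.31 Å (0.08). The point at 97% of that stretch is not the path's end: its energy stands 2.0 kcal/mol above the minimum at the product end of the path. The calculation gives a reaction energy of 0.1 kcal/mol in electronic energy between the minima at the two ends of the path at B3LYP-D3(BJ)/def2-SVP in the gas phase.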